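The forecaster thought first of a backside displacement on a three-membered ring. The reaction as drawn is `[OH-:2].COC[C@H]1[CH2:4][O:7]1>>COC[C@@H]([CH2:4][OH:2])[O-:7]`. An anionic oxygen, O2, meets a ring of two carbons and one oxygen; C4 is the ring carbon that carries two hydrogens, and the other ring carbon carries the methoxymethyl group. O2-C4 forms, C4-O7 breaks, and the negative charge ends on O7.

What barrier would such a step have? The forecaster reasoned that opening the small ring would make the displacement easier than one at an ordinary primary carbon. It reasoned that the polar medium would stabilise the small anion in the complex, which should cost some height. The forecaster judged that the methoxymethyl group would slightly activate the ring carbons, and that it would not stand in the way of attack at C4.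

What lengths would the two bonds have at the saddle point? The forecaster pictured a forming bond that would still be long, since the anion should need to approach only partway before the ring bond yields. The breaking bond was expected to be stretched only moderately from its normal length.

Where on the path would the saddle point lie? The forecaster expected a product lying well below the reactants, so it expected the transition state to come before the midpoint of bond making.

Now the calculation, and the names come first: partner A is `[OH-:2]`, which bears O2, and partner B is `COC[C@H]1[CH2:4][O:7]1`, which bears C4 and O7. On the course of the reaction, the path runs in one stage.

The geometry of the saddle point begins with the new bond. The optimised structure has O2-C4 measuring 2.17 Å at the transition state. For this distance, the forecast of 2.10 Å for O2-C4 came out 0.07 Å too short, which counts as a hit.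

The ring bond is next. It starts with C4-O7 measuring 1.43 Å at the reactant end of the path, and the saddle point shows C4-O7 measuring 1.79 Å at the transition state. The forecast of 1.90 Å for C4-O7 came out 0.11 Å too long, which counts as a hit. The three reacting atoms make an angle O2-C4-O7 of 162° at the transition state.

How far have the bonds come? A convention is needed here: by bond order is meant the Wiberg bond order in the IAO basis, by charge the IAO charge, at B3LYP-D3(BJ)/ma-def2-SVP (with p functions on hydrogen). In these terms O2-C4 has made 30% of its change in bond order at the transition state, and C4-O7 has made 41% of its change in bond order. As to the place of the saddle point on the path, the blind forecast that the transition state would be early holds: this is an early transition state.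

What does reaching this geometry cost each partner? Here energies enter, and unless something else is named, an energy here is a free energy (low modes after Grimme, 1 atm) at ωB97X-D/def2-TZVP on geometries from B3LYP-D3(BJ)/ma-def2-SVP (with p functions on hydrogen) in a conductor-like polarizable continuum model of methanol, and a barrier is counted from the complex of the two partners; the geometries were optimised in that medium too. The split of the electronic barrier shows that the electronic distortion energy of partner A at B3LYP-D3(BJ)/ma-def2-SVP (with p functions on hydrogen) in a conductor-like polarizable continuum model of methanol, 0.0 kcal/mol, is smaller than that of partner B, 18.9 kcal/mol. Against that cost stands an electronic interaction energy of -5.2 kcal/mol between the two distorted partners at the transition state at B3LYP-D3(BJ)/ma-def2-SVP (with p functions on hydrogen) in a conductor-like polarizable continuum model of methanol.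

How high is the climb? Computed from the complex, the step has a barrier in free energy (low modes after Grimme, 1 atm) above the complex of the two partners at ωB97X-D/def2-TZVP//B3LYP-D3(BJ)/ma-def2-SVP (with p functions on hydrogen) in a conductor-like polarizable continuum model of methanol that comes to 17.1 kcal/mol. On the height, the blind forecast of 17.0 kcal/mol for the barrier in free energy (low modes after Grimme, 1 atm) above the complex of the two partners at ωB97X-D/def2-TZVP//B3LYP-D3(BJ)/ma-def2-SVP (with p functions on hydrogen) in a conductor-like polarizable continuum model of methanol came out 0.1 kcal/mol too low, which counts as a hit.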